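How does this bicyclic compound react, and how high is the barrier on the way?

Good question, and the place to begin is the drawing itself: `C[C@@]1(C=O)C[C@@H:2]2[CH:4]=[N:9][C@@:1]1(C)[N:3]=[N:6]2>>C[C@@]1(C=O)C[CH:2]=[CH:4][N:9]=[C:1]1C.[N:6]#[N:3]`. Look at what sits on the reacting atoms. C1 carries a methyl group and is bonded to N9, to N3 and to a quaternary carbon that holds a second methyl group and an aldehyde group. C2 carries one hydrogen and is bonded to N6, to C4 and to a methylene group, and that methylene group leads back to the same quaternary carbon. C4 carries one hydrogen and a double bond to N9. N3 and N6 are joined by a double bond. So C1 and C2 are bridgeheads, linked by three bridges of two atoms each: N3 and N6 in one, C4 and N9 in another, the methylene carbon and the quaternary carbon in the third.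

Now compare the right side of the arrow. C1-N3 and N6-C2 break, and N3 with N6 leaves as dinitrogen, the double bond of the bridge becoming the triple bond of the free molecule. C1-N9 rises to a double bond, C2-C4 rises to a double bond, and C4-N9 drops to a single bond. What stays behind is a six-membered ring of C1, N9, C4, C2, the methylene carbon and the quaternary carbon, with the aldehyde group and both methyl groups still in place.

The step drawn here, read from left to right, is a retro-Diels-Alder loss of dinitrogen from the bicyclic adduct of an azine and an alkene.

Now for what one would expect from these structures alone. The forecaster reasoned that dinitrogen would be a very stable fragment to leave and that the step should be strongly downhill. It reasoned that the ring left behind would bring a limited driving force, and it judged that the barrier should be the larger for that. The forecaster thought that the methyl group on C1 and the lone pair of N9 should help C1 to let go of N3. It expected C1-N3 to stretch ahead of N6-C2, with no intermediate between them. It reasoned that so strongly downhill a step should have an early transition state. It expected a single continuous stage through that one transition state.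

Let us see what the calculation has to say. For the numbers that come now, barriers are counted from the minimum at the reactant end of the path; unless something else is named they are given in electronic energy, in the gas phase, at B3LYP-D3(BJ)/def2-SVP. Also, the bond orders are of Wiberg's kind, in the IAO basis. The thing to ask at each point of the path is how long the two breaking bonds are and how much bond order they keep.

So what do C1-N3 and N6-C2 look like on the climb? 25% into the stretch of the path in which the bonds change, the electronic energy at B3LYP-D3(BJ)/def2-SVP in the gas phase stands at 6.8 kcal/mol above the minimum at the reactant end of the path; C1-N3 is 1.80 Å long (bond order 0.59), N6-C2 is 1.81 Å long (0.60).

And where is the top of the climb? The transition state comes at 26% of the stretch of the path in which the bonds change.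

How high is that top? The calculation finds a barrier in electronic energy above the minimum at the reactant end of the path at B3LYP-D3(BJ)/def2-SVP in the gas phase that comes to 6.9 kcal/mol. Beside it stands a barrier in electronic energy above the minimum at the reactant end of the path at ωB97M-V/def2-TZVP//B3LYP-D3(BJ)/def2-SVP in the gas phase that comes to 10.3 kcal/mol.

On the height of the barrier, the blind forecast of 23.0 kcal/mol for the barrier in electronic energy above the minimum at the reactant end of the path at B3LYP-D3(BJ)/def2-SVP in the gas phase was 16.1 kcal/mol too high. The blind forecast that the transition state would be early holds: judged by how far the bond changes have come, the transition state is early.

Next comes the matter you will want settled for any step that breaks two bonds. Do they go one after the other? C1-N3 is half changed at 34% of the stretch of the path in which the bonds change, and N6-C2 is half changed at 34% of that stretch. N6-C2 and C1-N3 are about equally far along at the transition state. Turning to the sequence, the blind forecast that C1-N3 would change before N6-C2 along the path does not hold: along the path N6-C2 and C1-N3 change together. The forecast that the path would run in one stage holds: the path has a single stage.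

Now stay with the same two bonds on the other side of the barrier, and ask again how long they are and what bond order they keep. 97% into the stretch of the path in which the bonds change, the electronic energy at B3LYP-D3(BJ)/def2-SVP in the gas phase stands at 22.2 kcal/mol below the minimum at the reactant end of the path; C1-N3 is 2.44 Å long (bond order 0.05), N6-C2 is 2.55 Å long (0.05).

At 97% of that stretch the path is not yet at its end: the energy there lies 11.7 kcal/mol above the minimum at the product end of the path. The step has a reaction energy in electronic energy between the minima at the two ends of the path at B3LYP-D3(BJ)/def2-SVP in the gas phase that comes to -33.9 kcal/mol.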